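Question: in the step `C/[N:6]=[CH:3]/[C:5](CC#N)=[CH:9]\[O:1][SiH:2](C)C>>C[N:6](/[CH:3]=[C:5](/CC#N)[CH:9]=[O:1])[SiH:2](C)C`, which bonds change between the labelled atoms, and how high is the barrier?

Answer: Si2 is bound to O1 and bears one hydrogen and two methyl groups, and O1 is joined to C9, so the reactant is a silyl enol ether. N6, at the other end of the reacting chain, bears one methyl group and is the nitrogen of an imine, double-bonded to C3. C5, between C3 and C9, carries a cyanomethyl group: a methylene carbon joined to a cyano group. C3 and C9 each bear one hydrogen.

As drawn, from left to right, this step is a 1,5-shift of a silyl group from oxygen to nitrogen.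

The chain runs O1, C9, C5, C3, N6, five atoms in all. As drawn, C5-C9 and N6-C3 are double bonds, and C9-O1 and C3-C5 are single bonds. Reactant and product are neutral isomers, with no formal charge on any atom.

At silicon, one bond forms and one breaks: N6-Si2 forms and O1-Si2 breaks. Si2 keeps its hydrogen and its two methyl groups, and its fourth neighbour is now N6. The other four bonds of the chain change order in the same step. C9-O1 rises to a double bond and C5-C9 drops to a single bond, and C3-C5 rises to a double bond and N6-C3 drops to a single bond. The product is `C[N:6](/[CH:3]=[C:5](\[CH:9]=[O:1])CC#N)[SiH:2](C)C`. In it, C9 is the carbon of an aldehyde group and O1 its carbonyl oxygen, bound to C9 alone. The new double bond joins C5, which bears the aldehyde group and the cyanomethyl group, to C3, which bears its hydrogen and N6. N6 is now an enamine nitrogen with three neighbours: its methyl group, C3 and Si2.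

B3LYP-D3(BJ)/def2-SVP for energies, geometries and harmonic frequencies alike, an ideal gas at 298.15 K and 1 atm; in this class one molecule passes through the saddle point, and barriers count from the reactant at its lowest located minimum. Added here are the changes in zero-point energy and thermal enthalpy and the entropy term, which is minus the temperature times the change in entropy. 7.2 kcal/mol in electronic energy, 10.3 kcal/mol in free energy: a correction of +3.1 kcal/mol. By itself the entropy term is +3.4 kcal/mol: on one molecule's way to the saddle point, translation and nearly all rotation stay as they were. Four in five of 46 counted reactions of the class show a correction from +1.7 kcal/mol to +3.6 kcal/mol, median +2.3 kcal/mol; here it lies inside that range. Adding 2.3 kcal/mol to the electronic barrier of each of these reactions gave the one in free energy to within 1.3 kcal/mol in at least four cases in five: the margin to keep. 7.2 kcal/mol plus 2.3 kcal/mol makes 9.5 kcal/mol; computed: 10.3 kcal/mol; the gap, 0.8 kcal/mol, lies inside the margin.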